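What has to be known before a barrier means anything? Begin with the drawing: `CN(C)C(=O)[C@@:7]1(C)[CH2:3][N:5](C)[C:1]1=O>>CN(C)C(=O)[C:7](C)=[CH2:3].C[N:5]=[C:1]=O`. The reactant holds a four-membered ring. In it, C7 carries a methyl group and a dimethylamide group, C3 is a methylene, N5 bears a methyl group, and C1 is a carbonyl carbon. Reading across the arrow, C7-C1 breaks and C3-N5 breaks. C7-C3 rises to a double bond, and N5-C1 rises to a double bond. As drawn, from left to right, this step is a [2+2] cycloreversion of a beta-lactam to an alkene and an isocyanate.

Two things stay open. How high is the saddle point between these two ends? And when somebody quotes the barrier, which quantity is meant, and counted from where? A careful reader wants the terms settled ahead of any figure: the setting, unless another is named: electronic energy, ωB97M-V/def2-TZVP//B3LYP-D3(BJ)/def2-SVP, the gas phase, with a barrier measured from the reactant at its lowest located minimum.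

On those terms the step carries a barrier that comes to 59.5 kcal/mol in electronic energy above the reactant at its lowest located minimum at ωB97M-V/def2-TZVP//B3LYP-D3(BJ)/def2-SVP in the gas phase. Is a bare electronic energy all that needs asking about? Vibrations enter next, and the zero-point energy brings a barrier that comes to 56.2 kcal/mol in electronic energy with zero-point energy above the reactant at its lowest located minimum at ωB97M-V/def2-TZVP//B3LYP-D3(BJ)/def2-SVP in the gas phase.

What about heat? The enthalpy of activation is the difference in enthalpy between the transition state and the reactant at the same temperature and pressure. For this step the calculation arrives at a barrier that comes to 56.5 kcal/mol in enthalpy above the reactant at its lowest located minimum at ωB97M-V/def2-TZVP//B3LYP-D3(BJ)/def2-SVP in the gas phase.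

Free energy asks two further things: how the low modes are handled, and which standard state applies. With harmonic modes, the computed step has a barrier that comes to 55.6 kcal/mol in free energy (harmonic, 1 atm) above the reactant at its lowest located minimum at ωB97M-V/def2-TZVP//B3LYP-D3(BJ)/def2-SVP in the gas phase. The low modes after Grimme bring a barrier that comes to 55.9 kcal/mol in free energy (low modes after Grimme, 1 atm) above the reactant at its lowest located minimum at ωB97M-V/def2-TZVP//B3LYP-D3(BJ)/def2-SVP in the gas phase. And the standard state? A molar standard state with harmonic modes gives a barrier that comes to 55.6 kcal/mol in free energy (harmonic, 1 M) above the reactant at its lowest located minimum at ωB97M-V/def2-TZVP//B3LYP-D3(BJ)/def2-SVP in the gas phase. With the low modes after Grimme, the same standard state gives a barrier that comes to 55.9 kcal/mol in free energy (low modes after Grimme, 1 M) above the reactant at its lowest located minimum at ωB97M-V/def2-TZVP//B3LYP-D3(BJ)/def2-SVP in the gas phase.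

One question remains about the zero of the count. The path has a minimum of its own at its reactant end. A second count starts there, and it brings a barrier that comes to 59.5 kcal/mol in electronic energy above the minimum at the reactant end of the path at ωB97M-V/def2-TZVP//B3LYP-D3(BJ)/def2-SVP in the gas phase.

Where does the step lead? The calculation finds a 9.3 kcal/mol reaction energy in electronic energy between the minima at the two ends of the path at B3LYP-D3(BJ)/def2-SVP in the gas phase. The step has an 11.4 kcal/mol reaction energy in electronic energy between the minima at the two ends of the path at ωB97M-V/def2-TZVP//B3LYP-D3(BJ)/def2-SVP in the gas phase.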